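`CC(C)(C)/[CH:3]=[CH:6]\[CH2:2][B:5](C)C`

B5-C3 has to form and B5-C2 has to break in the reaction `CC(C)(C)/[CH:3]=[CH:6]\[CH2:2][B:5](C)C>>CC(C)(C)[C@H:3]([B:5](C)C)[CH:6]=[CH2:2]`. As drawn, from left to right, this step is a 1,3-borotropic shift of an allylboron compound.

The reactant is an open chain with no ring and no formal charge. Its three-carbon allyl unit runs C2, C6, C3. C2 is a methylene group carrying the boron atom, B5. That boron holds three carbons in all: C2 and two methyl groups. C6 bears one hydrogen and is joined to C3 by a double bond. C3 also bears one hydrogen, along with a tert-butyl group attached through its quaternary carbon. The double bond is drawn cis: the tert-butyl group on C3 and the methylene C2 on C6 stand on the same side of it. So the boron starts on one end of the allyl unit, and the far end is the carbon with the tert-butyl group.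

B5-C3 forms and B5-C2 breaks. C2-C6 rises to a double bond, and C6-C3 drops to a single bond. The hydrogens stay where they are, the two methyl groups remain on boron, and the tert-butyl group remains on C3.

What is new in the product is a terminal vinyl group, with C6 doubly bonded to the methylene C2, and a boron on C3. C3 now bears hydrogen, tert-butyl, B5 and C6, four different groups, so it is a stereocentre, and the product is drawn as one of its two mirror forms.

Electronic energies in the gas phase, barriers from the reactant at its lowest located minimum; both levels on geometries from B3LYP-D3(BJ)/def2-SVP. This step's barrier is 19.3 kcal/mol at B3LYP-D3(BJ)/def2-SVP and 21.3 kcal/mol at B3LYP-D3(BJ)/def2-TZVP: it moves by +2.0 kcal/mol. In its class, 49 steps computed alike, the same change comes to +2.2 kcal/mol in the median and to between +1.6 kcal/mol and +2.6 kcal/mol in eight of ten: this step lies inside that span. The barrier at B3LYP-D3(BJ)/def2-SVP with the class's median added came within 0.6 kcal/mol of the barrier at B3LYP-D3(BJ)/def2-TZVP in eight of ten or more of these steps: allow for as much on a next step of the class. On this step itself 19.3 kcal/mol with the median added gives 21.5 kcal/mol, 0.2 kcal/mol from the 21.3 kcal/mol at B3LYP-D3(BJ)/def2-TZVP: within that allowance; without the median added the miss is 2.0 kcal/mol; this step is itself among the 49 steps counted.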